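In `C[Si](C)(C)[N:7]=[N+:4]=[N-:8].CO[C:9](C)=[CH2:3]>>CO[C@:9]1(C)[N:7]([Si](C)(C)C)[N:4]=[N:8][CH2:3]1`, two bonds have to be made, N7-C9 and N8-C3, and no bond is broken outright, while N7-N4 drops to a single bond and C9-C3 drops to a single bond. The step drawn here, read from left to right, is a 1,3-dipolar cycloaddition of an azide to an alkene.

The azide is `C[Si](C)(C)[N:7]=[N+:4]=[N-:8]`. Its chain of three nitrogen atoms runs N7, N4, N8. N7 is the nitrogen that carries the silicon atom, and that silicon bears three methyl groups. N4, in the middle, has a formal positive charge, and N8, at the free end of the chain, has a formal negative charge. The alkene is `[CH2:3]=[C:9](C)OC`. Its double bond joins C9 and C3. C3 is a methylene end with two hydrogen atoms and no other substituent. C9 carries a methoxy group, attached through oxygen, and a methyl group, and it has no hydrogen. Each end of the azide chain meets one end of the alkene: N7, which bears the silyl group, goes to C9, the carbon with both substituents, and N8 goes to the methylene carbon C3. N4 takes on no new partner.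

The atoms N4 and N8 are joined by a double bond as drawn on both sides of the arrow, and their formal charges are absent on the right. What is new in the product, `CO[C@@:9]1(C)[CH2:3][N:8]=[N:4][N:7]1[Si](C)(C)C`, is a ring of five atoms, made up of three nitrogens and two carbons and closed by the two new bonds. C9 is now a stereocentre, drawn as one configuration, with its methoxy and methyl groups beside N7 and C3.

Electronic energies in the gas phase, barriers from the separated molecules; both levels on geometries from B3LYP-D3(BJ)/def2-SVP. Between B3LYP/def2-SVP and B3LYP-D3(BJ)/def2-SVP this step's barrier moves by -9.8 kcal/mol: from 27.8 kcal/mol to 18.0 kcal/mol. The class's own record, 443 steps computed alike: a median move of -7.8 kcal/mol, eight of ten from -9.4 kcal/mol to -6.3 kcal/mol: this step lies under the lower end of that span. What to allow for on a next step of this class computed alike: 1.6 kcal/mol around the barrier at B3LYP/def2-SVP with the class's median added, as in eight of ten or more of these steps. This step's own sum, 20.0 kcal/mol, misses its barrier at B3LYP-D3(BJ)/def2-SVP by 2.0 kcal/mol: more than the allowance.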